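The two partners are `C=[C:3](N)[NH2:7]` and `O[N:4]=[O:9]`. In the first, C3 is one end of a carbon-carbon double bond and carries two amino groups, of which N7 is one. In the second, N4 stands between a hydroxyl group and the doubly bonded oxygen O9. The product is `C=[C:3](N)[O:9][N:4](O)[NH2:7]`.

What must happen to get there? N4-N7 forms and C3-O9 forms, while C3-N7 breaks. N4-O9 drops to a single bond. The reacting atoms C3, N7, N4 and O9 make up a ring of four atoms at the transition state. The amino group moves from carbon to the nitrogen of the acid, and O9 takes its place on C3.

What would one expect from the structures alone? The forecaster reasoned that an exchange through such a small ring should be costly, since a strong bond from nitrogen to a doubly bonded carbon would have to be cut. It thought that the lone pair on N7 and the second amino group on C3 would relieve this cost only in part. The forecaster pictured the lone pair of N7 reaching for N4 as the opening event. It reasoned that O9 would then be anchored on C3, and that C3-N7 would give way only afterwards. The forecaster judged that the transition state should lie late, because a strong bond would have to be almost severed by then. It concluded that the path should show two stages, with the nitrogen-nitrogen bond made in one and the exchange at carbon in the other.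

Two conventions are needed for the walk along the path. On energies: unless something else is named, an energy here is an electronic energy at B3LYP-D3(BJ)/def2-SVP in the gas phase, and a barrier is counted from the complex of the two partners. On bonds: by bond order is meant the Wiberg bond order in the IAO basis, by charge the IAO charge.

Where do the four atoms stand in the opening part of the stretch? The contact between the two nitrogen atoms is the thing to look at, and at 25% of the stretch of the path in which the bonds change the electronic energy at B3LYP-D3(BJ)/def2-SVP in the gas phase is 39.8 kcal/mol above the complex of the two partners, with N4-N7 at 1.87 Å (bond order 0.40), C3-O9 at 2.43 Å (0.01), C3-N7 at 1.43 Å (1.02).

Which bond moves first? In the calculation, along the path N4-N7 changes before C3-O9. For the two bonds at carbon, the blind forecast that C3-O9 would change before C3-N7 along the path stays open: the calculation does not settle it.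

How high is the top? The optimised saddle point has a barrier in electronic energy above the complex of the two partners at B3LYP-D3(BJ)/def2-SVP in the gas phase that comes to 85.1 kcal/mol. A single-point energy on the same geometry yields a barrier in electronic energy above the complex of the two partners at ωB97M-V/def2-TZVP//B3LYP-D3(BJ)/def2-SVP in the gas phase that comes to 85.6 kcal/mol. Set against this, the blind forecast of 42.0 kcal/mol for the barrier in electronic energy above the complex of the two partners at B3LYP-D3(BJ)/def2-SVP in the gas phase lies 43.1 kcal/mol under the calculated value.

Where on the path does the top lie? The transition state comes at 69% of the stretch of the path in which the bonds change. On its position, the blind forecast that the transition state would be late holds: judged by how far the bond changes have come, the transition state is late.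

Does the path pause on the way? The forecast that the path would run in two stages does not hold: the path runs in one stage.

What remains to be looked at near the product end is the carbon atom with its old and new neighbours: at 97% of the stretch of the path in which the bonds change the electronic energy at B3LYP-D3(BJ)/def2-SVP in the gas phase is 60.9 kcal/mol above the complex of the two partners, with N4-N7 at 1.43 Å (bond order 1.02), C3-O9 at 1.59 Å (0.82), C3-N7 at 2.28 Å (0.07).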